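Start with the groups on the reacting atoms, as drawn: `CC(=O)[C:8]#[N+:5][O-:1].c1cncc([C:2]#[CH:6])c1>>CC(=O)[c:8]1[n:5][o:1][cH:6][c:2]1-c1cccnc1`. As drawn, from left to right, this step is a 1,3-dipolar cycloaddition of a nitrile oxide to an alkyne.

In the left-hand molecule, `CC(=O)[C:8]#[N+:5][O-:1]`, C8 carries an acetyl group, with the carbonyl carbon bonded straight to C8. C8 is triple-bonded to N5, and N5 is bonded to O1. N5 carries a formal plus charge, O1 carries a formal minus charge, and O1 has no other neighbour. That makes a chain of three atoms, O1, N5 and C8, with the acetyl group on its carbon end.

The partner, `[CH:6]#[C:2]c1cccnc1`, is a terminal alkyne. C6 is the end carbon and bears one hydrogen. C2 is the inner alkyne carbon and bears a pyridine ring, attached at a ring carbon that has one carbon between it and the ring nitrogen. Every atom of that pyridine ring keeps its neighbours on both sides of the arrow, and the acetyl group is likewise drawn intact on both sides.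

Two bonds form. C8-C2 joins the carbon end of the chain to the alkyne carbon that holds the pyridine ring. O1-C6 joins the oxygen end of the chain to the alkyne carbon that holds the hydrogen. C8-N5 and C2-C6, each drawn triple on the left, are ring bonds on the right.

At the transition state the reacting atoms form a ring of five atoms.

The product, `CC(=O)[c:8]1[n:5][o:1][cH:6][c:2]1-c1cccnc1`, holds a new five-membered ring with no formal charges: C8 bears the acetyl group, C2 the pyridine ring, and C6 its hydrogen.

In this class two molecules meet at the saddle point; level, geometries and harmonic frequencies: B3LYP-D3(BJ)/def2-SVP, gas phase; both barriers count from the separated molecules. The energy that vibrations keep at absolute zero, the zero-point energy, differs between starting point and saddle point: that difference is added. This reaction's barrier: 10.6 kcal/mol in electronic energy, 11.0 kcal/mol with zero-point energy; the correction is +0.4 kcal/mol. 118 reactions counted for the class: a median correction of +0.6 kcal/mol, four in five between +0.3 kcal/mol and +1.0 kcal/mol. A margin of 0.4 kcal/mol around the electronic barrier plus 0.6 kcal/mol took in at least four in five of these reactions: keep it for a further reaction. This reaction's own sum, 11.2 kcal/mol, misses the computed 11.0 kcal/mol by 0.2 kcal/mol: inside the margin.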